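How high is the barrier of the step `C[C:1](=O)[O:6]/[CH:5]=[CH:9]\[CH:4]=[N:7]\c1cccc(Cl)c1>>C[C:1](=O)[N:7](c1cccc(Cl)c1)/[CH:4]=[CH:9]\[CH:5]=[O:6]`, and how do the changing bonds stand at its transition state?

The forecaster could see the structures, the bonds that change, the level and the medium; it could see no number of the calculation. The step drawn here, read from left to right, is a 1,5-shift of an acyl group from oxygen to nitrogen.

On the left side the acetyl carbon C1 is bonded to the oxygen O6. O6 is bonded to C5, C5 by a double bond to C9, C9 by a single bond to C4, and C4 by a double bond to the nitrogen N7. N7 also carries a chlorophenyl ring. The chain between the two heteroatoms thus holds three carbons: C5, C9 and C4. On the right side C1 stands on N7, the aryl ring stays on N7, and the chain ends at C5 with a double bond to O6. So N7-C1 forms and O6-C1 breaks. In the same step C4-C9 rises to a double bond, C5-O6 rises to a double bond, N7-C4 drops to a single bond and C9-C5 drops to a single bond.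

The forecaster reasoned that the lone pair on N7 would attack C1 and that O6 would leave. It thought that the chlorophenyl ring should temper the nucleophilicity of N7 somewhat. It pictured C1 passing through a tetrahedral-like geometry. The forecaster judged that both partial bonds to C1 must be substantially developed for the acyl group to be handed over. It concluded that the transition state would be central. The forecaster expected the forming and breaking bonds to be of similar length, with O6-C1 slightly the shorter because it starts from a short covalent bond. The forecaster reasoned that the barrier would come mainly from the ester group's loss of conjugation and from pyramidalizing C1.

Energies enter next. The level is PBE0-D3(BJ)/def2-TZVP//B3LYP-D3(BJ)/def2-SVP in the gas phase and the energies are given in electronic energy with zero-point energy, unless something else is named; a barrier is counted from the reactant at its lowest located minimum. The overall balance of the step comes out as a -0.3 kcal/mol reaction energy in electronic energy with zero-point energy between the separate, relaxed molecules of the two sides at PBE0-D3(BJ)/def2-TZVP//B3LYP-D3(BJ)/def2-SVP in the gas phase. The climb to the transition state comes out as a 14.7 kcal/mol barrier in electronic energy with zero-point energy above the reactant at its lowest located minimum at PBE0-D3(BJ)/def2-TZVP//B3LYP-D3(BJ)/def2-SVP in the gas phase. The blind forecast of 28.0 kcal/mol for the barrier in electronic energy with zero-point energy above the reactant at its lowest located minimum at PBE0-D3(BJ)/def2-TZVP//B3LYP-D3(BJ)/def2-SVP in the gas phase was 13.3 kcal/mol too high.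

Now the geometry of the exchange at C1. The optimised path has N7-C1 measuring 1.45 Å at the product end of the path and N7-C1 measuring 1.84 Å at the transition state. The forecast of 1.98 Å for N7-C1 was 0.14 Å too long, which counts as a hit. For the departing oxygen, the computed path has O6-C1 measuring 1.39 Å at the reactant end of the path and O6-C1 measuring 1.61 Å at the transition state. The forecast of 1.92 Å for O6-C1 was 0.31 Å too long.

The electronic picture comes next, and charges are IAO charges and bond orders are Wiberg bond orders in the IAO basis, at B3LYP-D3(BJ)/def2-SVP. The nitrogen carries a charge of -0.27 e on N7 at the reactant end of the path beside a charge of -0.18 e on N7 at the transition state. At the acetyl carbon the pairing is a charge of 0.54 e on C1 at the reactant end of the path and a charge of 0.51 e on C1 at the transition state. The oxygen has a charge of -0.32 e on O6 at the reactant end of the path and a charge of -0.35 e on O6 at the transition state.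

The two bonds at the acetyl carbon show an N7-C1 bond order of 0.47 and an O6-C1 bond order of 0.61. Along the carbon chain stand a C4-C9 bond order of 1.28 and a C9-C5 bond order of 1.50. At the two ends of the chain stand a C5-O6 bond order of 1.32 and an N7-C4 bond order of 1.57. N7-C1 has made 47% of its change in bond order, and O6-C1 has made 37% of its change in bond order. The two forming and breaking bonds have made 42% of their change in bond order on average, with a synchronicity of 0.88 at the transition state. The blind forecast that the transition state would be central holds: the transition state is central.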